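Which bonds have to be made in `C/[N:9]=[N+:2](\C)[N-:3]c1ccccc1.CS[C:8]#[CH:5]>>CS[C:8]1=[CH:5][N:3](c2ccccc2)[N:2](C)[N:9]1C`? They are N9-C8 and N3-C5, and each of them joins one reactant to the other.

As drawn, from left to right, this step is a 1,3-dipolar cycloaddition of an azimine to an alkyne.

What does the azimine bring to these bonds? `C/[N:9]=[N+:2](\C)[N-:3]c1ccccc1` is an open chain of three nitrogens, N9, N2 and N3. N9 and N2 are joined by a double bond, and N2 and N3 by a single bond. N2, the middle atom of the chain, carries a methyl group and the formal positive charge. N3, at one end of the chain, carries the formal negative charge.

What does the alkyne bring? `CS[C:8]#[CH:5]` has its triple bond between C8 and C5. C8 carries a methylthio group through sulfur, and C5 is the end of the molecule, with its hydrogen.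

Which atoms meet? The new bond N9-C8 joins the nitrogen end with the methyl group to the alkyne carbon with the methylthio group. The new bond N3-C5 joins the nitrogen end with the phenyl ring to the alkyne carbon with the hydrogen.

What becomes of the bonds already drawn? N9-N2 drops to a single bond. C8-C5 drops to a double bond. The drawing has no bond that breaks.

What stands on the right? `CS[C:8]1=[CH:5][N:3](c2ccccc2)[N:2](C)[N:9]1C` is one molecule with one new ring of five atoms: three nitrogens in a row and two carbons. It is drawn with no formal charges.

The class is one in which two molecules become one; the geometries, the harmonic frequencies and the energies all come from one level, B3LYP-D3(BJ)/def2-SVP in the gas phase; a reaction energy here is the product side's energy less the reactant side's, taken between the separate, relaxed molecules of the two sides.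

This step's reaction energy is -58.9 kcal/mol in electronic energy and -55.1 kcal/mol with zero-point energy: a correction of +3.8 kcal/mol.

The correction is a change in zero-point energy, the energy that every vibration keeps even at absolute zero: one molecule made from two has more vibrations than the two had together.

Whatever the class, over 22,029 computed steps in which two molecules become one, the largest with 28 non-hydrogen atoms, the median of the corrections is +4.5 kcal/mol and four in five fall between +3.4 kcal/mol and +5.6 kcal/mol; for a step whose class is not counted, that gives: electronic reaction energy plus 4.5 kcal/mol, margin 1.1 kcal/mol. That count is mostly of cycloadditions, though, and a whole class of any kind can lie outside its margin.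

+4.1 kcal/mol is the median correction of 413 counted steps of this one class; four in five of them lie from +3.6 kcal/mol to +4.5 kcal/mol; this step lies inside that range.

The finer rule puts the reaction energy with zero-point energy of a further step of the class at its electronic reaction energy plus 4.1 kcal/mol, margin 0.5 kcal/mol, as far as that range reaches from the median; such a margin covers the correction alone and says nothing of how accurate either reaction energy is.

On this step, by the count of molecules alone, -58.9 kcal/mol plus 4.5 kcal/mol gives -54.4 kcal/mol, 0.7 kcal/mol from the computed -55.1 kcal/mol: inside the count's margin of 1.1 kcal/mol.

The class's rule, worked likewise: -58.9 kcal/mol plus 4.1 kcal/mol gives -54.8 kcal/mol, 0.3 kcal/mol from the computed -55.1 kcal/mol, inside the class's margin of 0.5 kcal/mol; the nearer estimate is the class's.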